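Start with the groups you can read off this drawing: `CC(=O)O[C@@H:2]1[O:4][CH:1]=[C:9]1C>>CC(=O)O/[CH:2]=[C:9](\C)[CH:1]=[O:4]`. On the left, C2 carries an acetoxy group and a hydrogen, C1 carries a hydrogen, and C9 carries a methyl group. As drawn, from left to right, this step is a four-electron ring opening of a 2H-oxete.

What does the reactant look like around those atoms? Follow the ring in `CC(=O)O[C@@H:2]1[O:4][CH:1]=[C:9]1C`: C2 is bonded to O4, O4 to C1, C1 to C9, and C9 back to C2. This is a ring of four atoms, one oxygen and three carbons. Its one double bond joins C1 and C9. C2 is the saturated ring carbon, and as drawn it is a stereocentre. The acetoxy group is attached to C2 through its single-bonded oxygen, and its carbonyl group lies outside the ring.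

Which bonds change? Four of them, all in the ring. O4-C2 breaks. O4-C1 rises to a double bond. C9-C2 rises to a double bond. C1-C9 drops to a single bond. No new bond forms between atoms that were apart, and every bond of the acetoxy group and the methyl group is drawn alike on both sides.

And what do you have on the right? Read `CC(=O)O/[CH:2]=[C:9](\C)[CH:1]=[O:4]`: an open chain with no ring left. C9 now bears a formyl group, made up of C1 and O4, next to its methyl group. C2, with its acetoxy group and hydrogen, is no longer a stereocentre.

Barriers from the reactant at its lowest located minimum, in electronic energy, in the gas phase, on geometries optimised at B3LYP-D3(BJ)/def2-SVP. At M06-2X/def2-TZVP this step's barrier is 23.7 kcal/mol, at ωB97M-V/def2-TZVP 21.5 kcal/mol: a move by -2.2 kcal/mol. In its class, 206 steps computed alike, the same change comes to -2.7 kcal/mol in the median and to between -3.1 kcal/mol and -2.3 kcal/mol in eight of ten: this step lies over the upper end of that span. In eight of ten or more of these steps the class's median, added to the barrier at M06-2X/def2-TZVP, gave the barrier at ωB97M-V/def2-TZVP to within 0.4 kcal/mol: on a next step of the class computed alike allow for that much. This step's own sum, 21.0 kcal/mol, misses its barrier at ωB97M-V/def2-TZVP by 0.5 kcal/mol: more than the allowance.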